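Three groups sit on or next to the reacting atoms in `COC(=O)[C:6](/[CH:3]=[N:9]/c1ccccc1)=[N+:2]=[N-:7]>>COC(=O)[c:6]1[cH:3][n:9](-c2ccccc2)[n:7][n:2]1`: a methyl ester group on C6, a phenyl ring on N9, and a hydrogen on C3. The step drawn here, read from left to right, is a ring closure of an alpha-diazoimine to a 1,2,3-triazole. In the reactant, `COC(=O)[C:6](/[CH:3]=[N:9]/c1ccccc1)=[N+:2]=[N-:7]`, five atoms form an open sequence: N7, N2, C6, C3, N9. C6 is the diazo carbon, joined by single bonds to the ester carbon and to C3, and by a double bond to N2. N2 carries a formal positive charge and is doubly bonded to the terminal nitrogen N7, which carries a formal negative charge. C3 is the imine carbon, and its double bond runs to N9, the nitrogen that bears the phenyl ring. The one bond drawn as new is N9-N7, which joins the two ends of the sequence, so a five-membered ring closes. In the same step, N9-C3 and C6-N2 drop to single bonds and C3-C6 rises to a double bond. The product, `COC(=O)[c:6]1[cH:3][n:9](-c2ccccc2)[n:7][n:2]1`, is a neutral ring with three adjacent nitrogens and two adjacent carbons, in which the formal charges on N2 and N7 are gone. N9 is now a ring nitrogen bearing the phenyl ring and bonded to both C3 and N7, while C6 and C3 are ring carbons bearing the ester group and the hydrogen. On geometries from B3LYP-D3(BJ)/def2-SVP throughout: electronic energies in the gas phase, with barriers from the reactant at its lowest located minimum. Between B3LYP-D3(BJ)/def2-SVP and B3LYP-D3(BJ)/def2-TZVP this step's barrier moves by +1.0 kcal/mol: from 7.1 kcal/mol to 8.1 kcal/mol. In its class, 80 steps computed alike, the same change comes to +1.0 kcal/mol in the median and to between +0.5 kcal/mol and +1.3 kcal/mol in eight of ten: this step lies inside that span. The barrier at B3LYP-D3(BJ)/def2-SVP with the class's median added came within 0.5 kcal/mol of the barrier at B3LYP-D3(BJ)/def2-TZVP in eight of ten or more of these steps: allow for as much on a next step of the class. With nothing added this step's barriers at B3LYP-D3(BJ)/def2-SVP and at B3LYP-D3(BJ)/def2-TZVP lie 1.0 kcal/mol apart; adding the median gives 8.1 kcal/mol and leaves 0.0 kcal/mol: within the allowance. This step is one of the 80 steps counted.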